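`CCC(=O)[C:4]1=[CH:2][CH2:5][C:3](=O)[O:8][C@@H:9]1C>>CCC(=O)/[C:4]([CH:2]=[CH2:5])=[CH:9]\C.O=[C:3]=[O:8]`

`CC(C)[C:4]1=[CH:2][CH2:5][C:3](=O)[O:8][C@H:9]1C>>CC(C)/[C:4]([CH:2]=[CH2:5])=[CH:9]\C.O=[C:3]=[O:8]`

As drawn, from left to right, either reaction is a retro-hetero-Diels-Alder loss of carbon dioxide from a 3,6-dihydro-2-pyranone to a diene.

The single change between the two structures is the group on C4: the propanoyl member carries a propanoyl group there, the isopropyl member an isopropyl group. Each reactant is a six-membered ring with one oxygen in it, a cyclic ester. Going round the ring, C4 is double-bonded to C2, C2 is joined to the methylene carbon C5, C5 to the carbonyl carbon C3, C3 to the ring oxygen O8 and O8 to C9. C9 bears a methyl group and closes the ring back to C4. In both reactions two bonds break, C5-C3 and C9-O8, and no new bond joins atoms that were apart. C5-C2 rises to a double bond, C4-C9 rises to a double bond, and C2-C4 drops to a single bond. O8-C3 also rises to a double bond. The changed group sits on C4, an atom that neither gains nor loses a neighbour, right next to C9, which loses its bond to O8. The products are carbon dioxide, made of C3, O8 and the carbonyl oxygen, and a diene running C5, C2, C4, C9, with the changed group still on C4 and the methyl group on C9.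

Both members' barriers are counted from the reactant at its lowest located minimum; one set of geometries, from B3LYP-D3(BJ)/def2-SVP, serves both levels; the kind of energy and the medium stay the same throughout: electronic energy, in the gas phase; gaps of 1.0 kcal/mol or less are left uncalled.

At B3LYP/def2-SVP one finds a barrier of 38.9 kcal/mol for the propanoyl member and of 37.7 kcal/mol for the isopropyl member; the isopropyl member's is the lower by 1.2 kcal/mol.

The propanoyl member's barrier stands at 38.5 kcal/mol and the isopropyl member's at 36.9 kcal/mol at B3LYP-D3(BJ)/def2-SVP, a gap of 1.6 kcal/mol with the isopropyl member as the lower.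

Going from B3LYP/def2-SVP to B3LYP-D3(BJ)/def2-SVP, the barrier of the propanoyl member moves by -0.4 kcal/mol, that of the isopropyl member by -0.8 kcal/mol; taken as the isopropyl member's barrier less the propanoyl member's, the gap is -1.2 kcal/mol at B3LYP/def2-SVP and -1.6 kcal/mol at B3LYP-D3(BJ)/def2-SVP, a move of 0.4 kcal/mol.

For the 387 pairs counted in this class, which 306 reactions make up, barriers move by 0.9 kcal/mol in the median, gaps by 0.4 kcal/mol, each taken without its sign; in eight of ten pairs the gap moves by 1.0 kcal/mol at most; counted over the 253 pairs whose gap is called at B3LYP/def2-SVP: the same order at B3LYP-D3(BJ)/def2-SVP in 236, the other order in none, too close to call in 17; this pair is among those counted.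

Should a further pair of this class come up, what the gap is at B3LYP/def2-SVP serves as the estimate at B3LYP-D3(BJ)/def2-SVP, and eight of ten stay within 1.0 kcal/mol of that; the barriers themselves move at least twice as far: 0.9 kcal/mol in the median against 0.4 kcal/mol; what is counted is what the change of level does to a pair's gap, not the error of either level.

With 0.4 kcal/mol, the move of this pair's gap lies within the allowance of 1.0 kcal/mol; and the order stands: the lower barrier is the isopropyl member's at B3LYP/def2-SVP and at B3LYP-D3(BJ)/def2-SVP.

How often such an estimate holds was counted on some computed cases of the class; for further cases it may hold less often.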